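`C=[C:1](C)[C:6]([C-:4]=[NH2+:5])=[CH2:2]`

Two bonds have to be dealt with: C2-C1 forms, and C1-C6 breaks. That is all the drawing demands of the skeleton, and it is worth checking against the structures. The reactant is `C=[C:1](C)[C:6]([C-:4]=[NH2+:5])=[CH2:2]`. In it C6 carries three neighbours: the isopropenyl carbon C1, the terminal methylene C2 through a double bond, and C4, which bears a formal negative charge next to the positively charged N5. The product is `C=[C:1](C)[CH2:2][C:6]#[C:4][NH2:5]`. There C1 is attached to C2, C2 is a saturated methylene between C1 and C6, C6 and C4 are drawn with a triple bond, and N5 is a neutral amino group. So the isopropenyl group moves from C6 to its neighbour C2, and the atoms C1, C2 and C6 make up a three-membered ring at the transition state, with the changes at C4 and N5 lying outside that ring.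

What has to be known? Where on the path does the transition state lie? How high is it? And do the two skeletal bonds change as a pair, or one after the other?

Two conventions are needed to read anything that comes next. For the energies, energies are given in electronic energy at B3LYP-D3(BJ)/def2-SVP in the gas phase, unless something else is named, and a barrier is counted from the minimum at the reactant end of the path. For the bonds, the bond orders are of Wiberg's kind, in the IAO basis.

The place to look is the top of the path, and what matters there is how close C1 has come to C2 while it is still held by C6. In the calculation, at 35% of the stretch of the path in which the bonds change the electronic energy at B3LYP-D3(BJ)/def2-SVP in the gas phase is 44.6 kcal/mol above the minimum at the reactant end of the path, with C2-C1 at 1.88 Å (bond order 0.50), C1-C6 at 1.55 Å (0.78). This is the saddle point itself: the transition state lies at 35% of the stretch of the path in which the bonds change.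

How high, then, is the climb? Along this path the calculation finds a barrier in electronic energy above the minimum at the reactant end of the path at B3LYP-D3(BJ)/def2-SVP in the gas phase that comes to 44.6 kcal/mol. A sceptic asks whether a second method on the same geometry tells otherwise, and it yields a barrier in electronic energy above the minimum at the reactant end of the path at ωB97M-V/def2-TZVP//B3LYP-D3(BJ)/def2-SVP in the gas phase that comes to 50.0 kcal/mol.

Now the question of sequence, which a single point of the path cannot settle alone. Followed over its whole length, along the path C1-C6 lags behind C2-C1.

What remains is the product end. The thing to inspect there is whether C1 has let go of C6, and what the distance to C2 has become. Here at 99% of the stretch of the path in which the bonds change the electronic energy at B3LYP-D3(BJ)/def2-SVP in the gas phase is 15.8 kcal/mol above the minimum at the reactant end of the path, with C2-C1 at 1.53 Å (bond order 0.97), C1-C6 at 2.13 Å (0.09).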